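In `COC(=O)[C@:9]12[C@@H](OC(C)=O)C[C@H:4]([CH:6]=[CH:7]1)[O:8][C:2]2=O>>COC(=O)[C:9]1=[CH:7][CH:6]=[CH:4]C[C@@H]1OC(C)=O.O=[C:2]=[O:8]` two bonds have to be broken, C9-C2 and C4-O8, and the bonds to be made are double bonds between atoms already joined. The step drawn here, read from left to right, is a retro-Diels-Alder loss of carbon dioxide from the bicyclic adduct of a 2-pyrone and an alkene. The reactant `COC(=O)[C@@:9]12[CH:7]=[CH:6][C@@H:4](C[C@@H]1OC(C)=O)[O:8][C:2]2=O` is a bicyclic lactone with C9 and C4 as its two bridgeheads. Three bridges of two atoms each link them: the alkene carbons C7 and C6, with C7 on C9 and C6 on C4; the lactone unit, with its carbonyl carbon C2 on C9 and its ring oxygen O8 on C4; and a saturated pair of carbons, with the carbon bearing the acetate group on C9 and a methylene on C4. Any two of these bridges make up a six-membered ring. C9 carries the methyl ester group as its fourth substituent and has no hydrogen. C4 carries one hydrogen, C7 and C6 carry one each, and C2 carries the carbonyl oxygen. C2, O8 and that carbonyl oxygen make up carbon dioxide, `O=[C:2]=[O:8]`, in which O8-C2 rises to a double bond. In the ring, C9-C7 and C6-C4 each rise to a double bond, and C7-C6 drops to a single bond. The ring product `COC(=O)[C:9]1=[CH:7][CH:6]=[CH:4]C[C@@H]1OC(C)=O` is a cyclohexadiene with its two double bonds conjugated: C9 is now an alkene carbon bearing the ester group, and C4 an alkene carbon bearing one hydrogen. The two barriers told here count from the reactant at its lowest located minimum; in this class one molecule passes through the saddle point; all at B3LYP-D3(BJ)/def2-SVP, geometries and harmonic frequencies too, as an ideal gas at 298.15 K and 1 atm. Three terms lead from the electronic barrier to the free energy of activation: zero-point energy, thermal enthalpy, and minus the temperature times the entropy, each as a change. This step has an electronic barrier of 29.2 kcal/mol; in free energy it stands at 25.8 kcal/mol: a correction of -3.4 kcal/mol. -1.3 kcal/mol is the entropy term by itself: translation and nearly all rotation of the single molecule carry through to the saddle point unchanged. Among 244 steps of this class the correction runs from -3.5 kcal/mol to -2.6 kcal/mol in four cases of five, with -3.0 kcal/mol as its median; the step told here lies inside that range. To estimate a further step of this class, take 3.0 kcal/mol off its electronic barrier and expect to be within 0.5 kcal/mol, as for at least four in five counted steps. On this step the rule predicts 26.2 kcal/mol, the calculation finds 25.8 kcal/mol, 0.4 kcal/mol away, inside the margin.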